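Which bonds have to be made and broken in `CCC(=O)[C@H:5]1[CH:1]=[CH:6][O:9]1>>CCC(=O)/[CH:5]=[CH:1]/[CH:6]=[O:9]`, and what margin should I keep on a further step of the same class?

The step drawn here, read from left to right, is a four-electron ring opening of a 2H-oxete.

The one bond that breaks is O9-C5, and no new pair of atoms becomes bonded. C1-C5 rises to a double bond, O9-C6 rises to a double bond, and C6-C1 drops to a single bond. The reactant is a ring of four atoms, three carbons and one oxygen. The product is an open chain with a ketone at one end and an aldehyde at the other, and the carbon-carbon double bond between its two carbonyl groups is drawn trans. C5 carries a propanoyl group and one hydrogen; it is a stereocentre in the reactant and an alkene carbon in the product. Neither C1 nor C6 carries a substituent beyond its hydrogen.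

A single level serves throughout, B3LYP-D3(BJ)/def2-SVP in the gas phase, for geometries and harmonic frequencies too; a reaction energy here is the product side's energy less the reactant side's, taken between the reactant and the product, each at its lowest located minimum; throughout this class one molecule becomes another; each species counts as an ideal gas at 1 atm, 298.15 K. This step's reaction energy: -29.9 kcal/mol in electronic energy, -31.1 kcal/mol in free energy; the correction is -1.2 kcal/mol. By itself the entropy term is -1.2 kcal/mol: no molecule is gained or lost, so little free motion is traded for vibration or back. Taking every class together, over 14,077 computed steps in which one molecule becomes another, none larger than 26 non-hydrogen atoms, the correction has a median of 0.0 kcal/mol, and four in five lie between -1.7 kcal/mol and +2.8 kcal/mol; for any such step of a class not counted here the electronic reaction energy stands as the estimate; margin 2.8 kcal/mol. In this class by itself 319 steps are counted: a median correction of -1.3 kcal/mol, with four in five from -2.0 kcal/mol to -0.7 kcal/mol; this step's own correction lies inside that range. The finer rule puts the reaction energy in free energy of a further step of the class at its electronic reaction energy less 1.3 kcal/mol, margin 0.7 kcal/mol, that range's farthest reach from its median; the margins told here describe the correction's spread, not the reaction energy's accuracy. On this step the coarser rule adds nothing: -29.9 kcal/mol against -31.1 kcal/mol computed, 1.2 kcal/mol apart, inside the coarser rule's margin of 2.8 kcal/mol. By the class's rule the estimate is -29.9 kcal/mol less 1.3 kcal/mol, or -31.2 kcal/mol: a gap of 0.1 kcal/mol to the computed -31.1 kcal/mol, inside that rule's margin of 0.7 kcal/mol; on this step the class's rule is the closer of the two.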